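How far along its path does the saddle point of this step lie, and how does that stand among steps of its own kind?

Let us start at the reactant end of the path, where every bond is still as drawn, and read the whole change off the structures: `c1ccc([C:7]2=[CH:1][CH2:6]C[CH2:3]2)nc1>>c1ccc([C:7]2=[CH:3]C[CH:6]=[CH:1]2)nc1.[H][H]`. The step drawn here, read from left to right, is a loss of dihydrogen from a five-membered ring (a 1,4-elimination across the ring).

Stay with the reactant for a moment. The reactant `[CH:1]1=[C:7](c2ccccn2)[CH2:3]C[CH2:6]1` is a cyclopentene: a ring of five carbon atoms with one double bond, and a pyridyl group on one carbon of that double bond. Read around the ring: C7 is double-bonded to C1, C1 is joined to C6, C6 to an unlabelled methylene carbon, that methylene to C3, and C3 back to C7. The pyridyl group is bound to C7 through the pyridine carbon next to the ring nitrogen. C7 carries that group and no hydrogen, C1 carries one hydrogen, and C6 and C3 are methylene carbons with two hydrogens each. Of these hydrogens two will leave, named here after their carbons: H6 on C6 and H3 on C3. The unlabelled methylene stands next to both C6 and C3. The pyridine ring is drawn alike at both ends of the reaction, and none of its bonds changes.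

Now the change itself, bond by bond. The bond H3-C3 breaks, C6-H6 breaks as well, and the new bond H3-H6 forms, which gives the second product, `[H][H]`, dihydrogen. Inside the five-membered ring the double bond moves and a second one appears. C3-C7 rises to a double bond. C1-C6 rises to a double bond. C7-C1 drops to a single bond.

What stays behind is `[CH:6]1=[CH:1][C:7](c2ccccn2)=[CH:3]C1`, a cyclopentadiene. Its ring runs from C7 to C3, on to the unlabelled methylene, then to C6 and C1, and back to C7. The pyridyl group is still on C7, which is now double-bonded to C3 and single-bonded to C1, and C1 is double-bonded to C6. C3 and C6 each keep one hydrogen, and C1 keeps its own. The unlabelled methylene stays between C3 and C6 with its two hydrogens.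

Counted from the minimum at the reactant end of the path, the energies are electronic, at B3LYP-D3(BJ)/def2-SVP in the gas phase; how far a bond has come is measured by the share made of its change in Wiberg bond order from end to end of the path. 60.9 kcal/mol is the barrier, +32.0 kcal/mol the reaction energy. At the saddle point H3-H6 measures 0.98 Å (bond order 0.49), H3-C3 measures 1.56 Å (bond order 0.40) and C6-H6 measures 1.59 Å (bond order 0.38). There the three forming and breaking bonds have come 55% of their way on the mean; in its class, 128 steps computed alike, the median is 47% and eight of ten lie between 45% and 55%: this step lies at the upper edge of that span, within a point of its end. These steps split at their median reaction energy, +10.1 kcal/mol: the less uphill half has its saddle points at a median of 45%, the other half at 48%: in this class the bonds have come less far at the saddle points of the less uphill steps; this step is of the more uphill half. Beside two other classes computed alike, from the most downhill on, each with its median reaction energy and the median of how far the bonds have come at its saddle points: 223 steps of the kind a 1,3-dipolar cycloaddition of a nitrone to an alkyne: -43.3 kcal/mol, 31%; 43 steps of the kind a retro-Diels-Alder loss of an alkene from a bicyclooctadiene to an arene: -10.3 kcal/mol, 50%; this step's own class, 128 steps: +10.1 kcal/mol, 47%. On a next step of this step's class allow for 8 points to either side of the class's median: eight of ten or more of its steps lie within that; less far the less uphill that next step is.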